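Notes to self on one step. At the reactant end the two partners stand as drawn, `C=CO` and `CC1NC1N`. The whole reaction as drawn is `O[CH:7]=[CH2:1].C[CH:6]1[NH:3][CH:2]1N>>C[CH:6]([CH:7](O)[CH3:1])/[N:3]=[CH:2]/N`.

Reading the partners: the first has a hydroxyl group on C7, and C7 is double-bonded to the methylene end C1. The second is a three-membered ring of C6, C2 and N3. C6 carries a methyl group, C2 carries an amino group, and N3 carries the hydrogen H3.

Now read across to the other side, `[CH3:1][CH:7](O)[CH:6](C)/[N:3]=[CH:2]/N`. C6 still has N3 and its methyl group, and now carries C7 as well. C7 still has its hydroxyl group. C1 has become a methyl group. N3 is double-bonded to C2, which still has its amino group.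

The bonds that change are these. C7-C6 forms, joining the partners. H3 must move from N3 to C1, so N3-H3 breaks and C1-H3 forms. C6-C2 breaks, so the ring opens. C7-C1 drops to a single bond and C2-N3 rises to a double bond. The methyl, amino and hydroxyl groups stay as they are. In the transition state the reacting atoms form a ring of six atoms: C1, C7, C6, C2, N3 and H3.

What is open? Where on the path does the transition state lie, and how high is it? Do the two bonds to H3 change as a pair, or one after the other? Where does the ring bond stand relative to them? And how does the product end compare in energy with the start?

Conventions for later reading: bond orders are Wiberg bond orders in the IAO basis. Also, what follows is electronic energy at B3LYP-D3(BJ)/def2-SVP in the gas phase wherever nothing else is named, with each barrier counted from the complex of the two partners.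

Start of the stretch: look at the gap from H3 to C1, the gap from C7 to C6, and the two bonds that break, N3-H3 and C6-C2. At 1% of the stretch of the path in which the bonds change the electronic energy at B3LYP-D3(BJ)/def2-SVP in the gas phase is 28.1 kcal/mol above the complex of the two partners, with C1-H3 at 2.00 Å (bond order 0.04), C7-C6 at 2.71 Å (0.02), N3-H3 at 1.01 Å (0.87), C6-C2 at 1.65 Å (0.85).

Now the saddle point and its place on the path. The transition state lies at 54% of the stretch of the path in which the bonds change. In the calculation, judged by how far the bond changes have come, the transition state is early. The climb to that saddle point comes out as a 56.8 kcal/mol barrier in electronic energy above the complex of the two partners at B3LYP-D3(BJ)/def2-SVP in the gas phase. Beside it stands a 65.0 kcal/mol barrier in electronic energy above the complex of the two partners at ωB97M-V/def2-TZVP//B3LYP-D3(BJ)/def2-SVP in the gas phase.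

How many stages are there? Here the path has a single stage. Take the two bonds to H3: along the path N3-H3 and C1-H3 change together. Then the bond that opens the ring: along the path C6-C2 changes before N3-H3, and along the path C1-H3 lags behind C6-C2.

Now the far side of the transition state. Look again at N3-H3 and C1-H3, then at C6-C2 and C7-C6. At 76% of the stretch of the path in which the bonds change the electronic energy at B3LYP-D3(BJ)/def2-SVP in the gas phase is 35.9 kcal/mol above the complex of the two partners, with C1-H3 at 1.27 Å (bond order 0.71), C7-C6 at 1.97 Å (0.75), N3-H3 at 1.50 Å (0.22), C6-C2 at 2.17 Å (0.09). At 76% of that stretch the path is not yet at its end: the energy there lies 72.8 kcal/mol above the minimum at the product end of the path. The step comes out with a reaction energy of -36.9 kcal/mol in electronic energy between the minima at the two ends of the path at B3LYP-D3(BJ)/def2-SVP in the gas phase.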